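Groups at the reacting atoms, straight off the drawing of `C[NH:1][C:7](O)(O)[C:2](O)=[CH2:8]>>C[NH:1][CH2:8][C:2](O)=[C:7](O)O`: C7 holds two hydroxyl groups and the nitrogen N1, and it is bonded to C2; C2 holds one hydroxyl group and is double-bonded to C8; C8 is a methylene end with two hydrogens and no other substituent; N1 holds a methyl group and one hydrogen besides its bond to C7.

Steps of two public data sets, computed anew, with the same pattern of forming, breaking and order-changing bonds between the same elements make up its class.

Reading the reactant `[CH2:8]=[C:2](O)[C:7](O)(O)[NH:1]C` as a chain: three carbons in a row, C7, C2 and C8, with the nitrogen on the saturated end and the carbon-carbon double bond at the other end. C7 has four single bonds, to N1, to two oxygens and to C2. Reactant and product are isomers, both are open chains, and neither carries a formal charge.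

The step takes the nitrogen from one end of the chain to the other. N1-C8 forms and C7-N1 breaks. C2-C8 drops to a single bond, and C7-C2 rises to a double bond. That list has one bond forming, one breaking and two changing order. The three hydroxyl groups stay on their carbons, and N1 keeps its methyl group and its hydrogen. At the saddle point the reacting atoms N1, C7, C2 and C8 make a ring of four atoms.

New in the product `C[NH:1][CH2:8][C:2](O)=[C:7](O)O`: C7 is an alkene carbon bearing two hydroxyl groups, C2 is its alkene partner with one hydroxyl group, and C8 is a methylene between N1 and C2.

Geometries from B3LYP-D3(BJ)/def2-SVP; on them electronic energies in the gas phase, barriers from the minimum at the reactant end of the path.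

From M06-2X/def2-TZVP to ωB97M-V/def2-TZVP this step's barrier goes from 76.6 kcal/mol to 75.1 kcal/mol: by -1.5 kcal/mol.

In its class, 181 steps computed alike, the same change comes to -1.5 kcal/mol in the median and to between -2.2 kcal/mol and -0.9 kcal/mol in eight of ten: this step lies inside that span.

The barrier at M06-2X/def2-TZVP with the class's median added came within 0.7 kcal/mol of the barrier at ωB97M-V/def2-TZVP in eight of ten or more of these steps: allow for as much on a next step of the class.

For this step too the sum came within the allowance: 75.1 kcal/mol, 0.0 kcal/mol from its barrier at ωB97M-V/def2-TZVP; with nothing added the two barriers lie 1.5 kcal/mol apart; this step is itself among the 181 steps counted.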